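Let us begin at the reactant end of the path, with the two structures side by side: `CCOC(=O)c1ccc[c:7]([O:3][C:6](SC)=[S:2])c1>>CCOC(=O)c1ccc[c:7]([S:2][C:6](SC)=[O:3])c1`. Take the left side atom by atom, and use a pencil if you like. You have a benzene ring that carries an ethyl ester group. Two ring bonds away from the carbon holding that group stands C7. C7 is bonded to O3, and O3 is bonded to C6. C6 has a double bond to S2 and a single bond to a second sulfur, which carries a methyl group. Now read the right side the same way. C7 is bonded to S2, and C6 has its double bond to O3. The ester group and the sulfur with the methyl group keep the connections they had. Notice that C6 has the same three neighbours on both sides, while C7 has exchanged one neighbour for another.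

The step drawn here, read from left to right, is a 1,3 shift of an aryl group from oxygen to sulfur in O-aryl thiono compounds.

Set the two sides against each other and you can name the changes. C7-S2 forms and C7-O3 breaks. In the drawing, O3-C6 rises to a double bond and C6-S2 drops to a single bond. The drawing leaves open how high the energy has to go and where on the way the transition state stands.

For the walk along the path you need two conventions. Unless something else is named, barriers are counted from the minimum at the reactant end of the path and given in electronic energy, in the gas phase, at B3LYP-D3(BJ)/def2-SVP. The bond orders are of Wiberg's kind, in the IAO basis and the charges are IAO charges.

Now keep your eye on C7 and on its two partners, O3 and S2. What do C7-S2 and C7-O3 measure as you enter the stretch in which the bonds change? Once 1% of the stretch of the path in which the bonds change lies behind, the electronic energy at B3LYP-D3(BJ)/def2-SVP in the gas phase has come to 15.8 kcal/mol above the minimum at the reactant end of the path; C7-S2 measures 2.62 Å (bond order 0.06), C7-O3 measures 1.46 Å (0.89).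

Where does the transition state lie on this stretch? The transition state lies at 48% of the stretch of the path in which the bonds change.

How high is it, then? The calculation gives a barrier of 40.1 kcal/mol above the minimum at the reactant end of the path, in electronic energy at B3LYP-D3(BJ)/def2-SVP in the gas phase. Beside that barrier stands a barrier of 41.5 kcal/mol above the minimum at the reactant end of the path, in electronic energy at ωB97M-V/def2-TZVP//B3LYP-D3(BJ)/def2-SVP in the gas phase.

And how far have C7-S2 and C7-O3 changed there, taken as a pair? At the transition state the two forming and breaking bonds stand, on average, at 53% of their change in bond order; under 40% counts as early and over 60% as late, so it is central; the per cent of the stretch measures something else, the place on the way. Seen from end to end, the path has a single stage.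

Return to C7 once more, and look again at S2 and O3. What do C7-S2 and C7-O3 measure at the next point along the stretch? Once 49% of the stretch of the path in which the bonds change lies behind, the electronic energy at B3LYP-D3(BJ)/def2-SVP in the gas phase has come to 40.1 kcal/mol above the minimum at the reactant end of the path; C7-S2 measures 2.30 Å (bond order 0.54), C7-O3 measures 1.88 Å (0.40).

At 49% of that stretch the path is not yet at its end: the energy there lies 53.4 kcal/mol above the minimum at the product end of the path. The computed balance of the step is a reaction energy that comes to -13.3 kcal/mol between the minima at the two ends of the path, in electronic energy at B3LYP-D3(BJ)/def2-SVP in the gas phase.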